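The starting chain `C[C:7](C)=[N:4][CH:2]=[C:9]=N` carries two methyl groups on C7, which is doubly bonded to N4. N4 is joined to C2, a carbon with one hydrogen, and C2 is doubly bonded to C9. C9 in turn is doubly bonded to a terminal nitrogen that bears one hydrogen. Both ends of the four-atom unit C7, N4, C2, C9 are unsaturated, so the chain can close on itself. In both paths C7-C9 forms, C7-N4 drops to a single bond, C2-N4 rises to a double bond and C2-C9 drops to a single bond. The product is a four-membered ring with an imine group outside the ring on C9.

The fork lies in that outer imine group alone. Path 2 leads to `[H]/N=[C:9]1/[CH:2]=[N:4][C:7]1(C)C` and path 1 leads to `[H]/N=[C:9]1\[CH:2]=[N:4][C:7]1(C)C`. The two products are the two arrangements of the hydrogen about the double bond between C9 and the outer nitrogen.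

The forecaster pictured the hydrogen of path 1 on the side of C2, with the lone pair of the nitrogen turned toward C7. It pictured the hydrogen of path 2 on the side of C7 and its two methyl groups. The forecaster reasoned that a hydrogen takes up more room than a lone pair, so that path 2 should feel the methyl groups as C7 approaches C9. It thought as well that a lone pair directed at C7 could assist the closure on path 1. The forecaster expected that path 1 would have the lower barrier, and it judged that the gap should stay small because the hydrogen is small.

On the convention for the energies: what follows is electronic energy at ωB97M-V/def2-TZVP on geometries from B3LYP-D3(BJ)/def2-SVP in the gas phase wherever nothing else is named, with each barrier counted from the minimum at the reactant end of the path. As to which barrier lies below the other, the blind forecast that path 1 would have the lower barrier does not hold: the barrier in electronic energy above the minimum at the reactant end of the path at ωB97M-V/def2-TZVP//B3LYP-D3(BJ)/def2-SVP in the gas phase on path 2, 35.7 kcal/mol, is lower than that on path 1, 38.9 kcal/mol. The blind forecast of 2.5 kcal/mol for the gap by which path 1 would lie below the other, both barriers taken in electronic energy above the minimum at the reactant end of the path at ωB97M-V/def2-TZVP//B3LYP-D3(BJ)/def2-SVP in the gas phase, came out 5.7 kcal/mol too large.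

Put as a single difference, the barrier in electronic energy above the minimum at the reactant end of the path at ωB97M-V/def2-TZVP//B3LYP-D3(BJ)/def2-SVP in the gas phase of path 2 lies 3.2 kcal/mol below that of path 1. Among the routes, path 2 is favoured over path 1, of the paths computed. The products themselves offer a second point of comparison: the reaction energy in electronic energy between the minima at the two ends of the path at ωB97M-V/def2-TZVP//B3LYP-D3(BJ)/def2-SVP in the gas phase on path 1, -4.3 kcal/mol, and that on path 2, -4.8 kcal/mol, are about the same.

What sets the two saddle points apart? In each, the reacting atoms form a ring of four atoms, and the transition state is central in both paths. For the new bond, C7-C9 at the transition state of path 1, 2.15 Å, is shorter than that bond at the transition state of path 2, 2.19 Å. The charges on its two ends come next, and by bond order is meant the Wiberg bond order in the IAO basis, by charge the IAO charge, at B3LYP-D3(BJ)/def2-SVP. At the carbon that bears the outer imine group, the charge on C9 at the transition state of path 1, 0.10 e, is more positive than that at the transition state of path 2, 0.07 e. At the carbon with the two methyl groups, the charge on C7 at the transition state of path 1, 0.15 e, and that at the transition state of path 2, 0.13 e, are about the same.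

The barriers can also be read at the level of the geometries. Path 2 has a barrier of 35.2 kcal/mol in electronic energy above the minimum at the reactant end of the path at B3LYP-D3(BJ)/def2-SVP in the gas phase on path 2. Path 1 has a barrier of 38.6 kcal/mol in electronic energy above the minimum at the reactant end of the path at B3LYP-D3(BJ)/def2-SVP in the gas phase on path 1.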